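`C[N-:3][N+:6]#[C:2]C(F)(F)F.c1coc([CH:9]=[O:4])n1`

Start with the ring of five reacting atoms at the saddle point, C2, N6, N3, C9 and O4, and with the reaction that holds it: `C[N-:3][N+:6]#[C:2]C(F)(F)F.c1coc([CH:9]=[O:4])n1>>C[N:3]1[N:6]=[C:2](C(F)(F)F)[O:4][C@@H:9]1c1ncco1`. As drawn, from left to right, this step is a 1,3-dipolar cycloaddition of a nitrile imine to a carbonyl group.

What are the two molecules? On the left stands `C[N-:3][N+:6]#[C:2]C(F)(F)F`, built on a chain of three atoms: N3, N6 and C2. N3 carries a methyl group and a formal negative charge. N6, in the middle of the chain, carries a formal positive charge; you can see a single bond from it to N3 and a triple bond from it to C2. C2 carries the trifluoromethyl group. The other molecule is the aldehyde `[O:4]=[CH:9]c1ncco1`. Its carbonyl carbon C9 has one hydrogen and a double bond to O4. The remaining bond of C9 goes to an oxazole ring, at the ring carbon that stands between the ring oxygen and the ring nitrogen.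

Which ends meet? N3 meets C9, and C2 meets O4, so two bonds form: N3-C9 and C2-O4. What pays for them in the drawing? C2-N6 drops to a double bond, and O4-C9 drops to a single bond. And N3-N6? You find it drawn as a single bond on both sides of the arrow. The methyl group, the trifluoromethyl group and the oxazole ring stay as drawn.

What is new in the product, `C[N:3]1[N:6]=[C:2](C(F)(F)F)[O:4][C@@H:9]1c1ncco1`? It has one new ring, closed by N3-C9 and C2-O4, and neither nitrogen bears a formal charge now. C9 is a stereocentre, bearing its hydrogen, the oxazole ring, O4 and N3.

Counted from the separated molecules; in this class two molecules meet at the saddle point; all at B3LYP-D3(BJ)/def2-SVP in the gas phase, the geometries and harmonic frequencies too. The energy that vibrations keep at absolute zero, the zero-point energy, differs between starting point and saddle point: that difference is added. 2.0 kcal/mol in electronic energy, 2.9 kcal/mol with zero-point energy: a correction of +0.9 kcal/mol. 39 reactions counted for the class: a median correction of +1.4 kcal/mol, four in five between +0.8 kcal/mol and +1.9 kcal/mol. What to try on a further reaction of the class: add 1.4 kcal/mol, allow a margin of 0.6 kcal/mol; at least four cases in five stayed inside that. For this reaction the sum is 3.4 kcal/mol, the computed barrier 2.9 kcal/mol: a gap of 0.5 kcal/mol, inside the margin.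

How often such an estimate holds was counted on some computed cases of the class; for further cases it may hold less often.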